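Look at the bonds that have to change in `COC(OC)[C:10]([N-:4][N+:1]#[C:5]C)=[C:2](C)[CH3:3]>>COC(OC)/[C:10](=[N:4]/[N:1]=[CH:5]/C)[C:2](C)=[CH2:3]`: H3-C5 forms and H3-C3 breaks. That is the whole list of bonds made and lost, and H3 is the one atom that travels. Where does it travel? The chain runs from the methyl carbon C3 through C2, C10, N4 and N1 to C5. Around that chain the drawing rearranges: C3-C2 rises to a double bond, C2-C10 drops to a single bond, C10-N4 rises to a double bond, and N1-C5 goes from a triple to a double bond.

The step drawn here, read from left to right, is a [1,6] shift of hydrogen from a methyl group, cis to the dipole on the far carbon of the vinyl group, to the nitrile carbon of an N-vinyl nitrile imine, giving an azine. This shift is one of two rival steps of this nitrile imine, and this calculation does not show it to beat the other, ring closure to a 4H-pyrazole.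

So what do you want to know? How high is the barrier to this shift, and which number do you mean when you say "the barrier"? One saddle point can carry several correct numbers, so let us fix a convention: unless something else is named, an energy here is an electronic energy at ωB97M-V/def2-TZVP on geometries from B3LYP-D3(BJ)/def2-SVP in the gas phase and a barrier is counted from the reactant at its lowest located minimum. On that count the calculation finds a barrier that comes to 24.4 kcal/mol in electronic energy above the reactant at its lowest located minimum at ωB97M-V/def2-TZVP//B3LYP-D3(BJ)/def2-SVP in the gas phase.

Now walk through the kinds of energy, one at a time. Zero-point energy is the vibrational energy that a molecule keeps even at absolute zero. With that term included, you have a barrier that comes to 21.7 kcal/mol in electronic energy with zero-point energy above the reactant at its lowest located minimum at ωB97M-V/def2-TZVP//B3LYP-D3(BJ)/def2-SVP in the gas phase. And enthalpy? Here you meet a barrier that comes to 20.8 kcal/mol in enthalpy above the reactant at its lowest located minimum at ωB97M-V/def2-TZVP//B3LYP-D3(BJ)/def2-SVP in the gas phase. Go on to free energy and you reach a barrier that comes to 22.7 kcal/mol in free energy (harmonic, 1 atm) above the reactant at its lowest located minimum at ωB97M-V/def2-TZVP//B3LYP-D3(BJ)/def2-SVP in the gas phase. What about the low modes? Their other treatment brings a barrier that comes to 22.5 kcal/mol in free energy (low modes after Grimme, 1 atm) above the reactant at its lowest located minimum at ωB97M-V/def2-TZVP//B3LYP-D3(BJ)/def2-SVP in the gas phase. Does the standard state matter? Switch it and you have a barrier that comes to 22.7 kcal/mol in free energy (harmonic, 1 M) above the reactant at its lowest located minimum at ωB97M-V/def2-TZVP//B3LYP-D3(BJ)/def2-SVP in the gas phase. The other treatment of the low modes then gives a barrier that comes to 22.5 kcal/mol in free energy (low modes after Grimme, 1 M) above the reactant at its lowest located minimum at ωB97M-V/def2-TZVP//B3LYP-D3(BJ)/def2-SVP in the gas phase.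

You can take the same walk at the second level of the calculation. Starting with the vibrational term, at B3LYP-D3(BJ)/def2-SVP in the gas phase, electronic energy with zero-point energy in place of electronic energy lowers the barrier, counted from the reactant at its lowest located minimum, by 2.7 kcal/mol. Turning to the thermal terms, at B3LYP-D3(BJ)/def2-SVP in the gas phase, enthalpy in place of electronic energy lowers the barrier, counted from the reactant at its lowest located minimum, by 3.6 kcal/mol. For the free energy, at B3LYP-D3(BJ)/def2-SVP in the gas phase, free energy (harmonic, 1 M) in place of electronic energy lowers the barrier, counted from the reactant at its lowest located minimum, by 1.7 kcal/mol.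

From where do you count? Until now every barrier began at the reactant at its lowest located minimum. The path has a starting point of its own, the minimum at its reactant end. Counted from there, the calculation has a barrier that comes to 21.7 kcal/mol in electronic energy above the minimum at the reactant end of the path at ωB97M-V/def2-TZVP//B3LYP-D3(BJ)/def2-SVP in the gas phase.

And where does the step lead? You arrive at the azine `C=C(C)/C(=N\N=C\C)C(OC)OC`. The step shows a -23.2 kcal/mol reaction energy in electronic energy between the minima at the two ends of the path at B3LYP-D3(BJ)/def2-SVP in the gas phase. It also shows a -28.6 kcal/mol reaction energy in electronic energy between the minima at the two ends of the path at ωB97M-V/def2-TZVP//B3LYP-D3(BJ)/def2-SVP in the gas phase.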